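Notes to self, one step, groups first, straight off the drawing of `C[CH2:9]/[CH:1]=[CH:2]\O.[H]/[N:3]=[CH:7]/N>>C/[CH:9]=[CH:1]\[CH:2](O)[CH:7](N)[NH2:3]`: a hydroxyl group and one hydrogen sit on C2, C1 next to it carries one hydrogen, and C9, one carbon along, is a methylene with a methyl group and H9 on it; over on the other molecule, an amino group and one hydrogen sit on C7, and one hydrogen sits on N3.

A class means here the same pattern of bonds that form, break or change their order, between the same elements; its members are steps of two public data sets, computed anew.

Now the molecules. The left-hand one is an enol, a chain of four carbons with the C2-C1 double bond at the hydroxyl end and an ethyl group on C1, of which C9 is the inner carbon. The right-hand one is formamidine: a single carbon, C7, double-bonded to N3 and single-bonded to the amino group. Neither has a ring, and no atom carries a formal charge.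

What has to change. Two bonds form: C2-C7, which joins the two molecules carbon to carbon, and N3-H9. One bond breaks, C9-H9, so H9 passes from carbon to nitrogen. Three bonds change order: C2-C1 drops to a single bond, C1-C9 rises to a double bond, and C7-N3 drops to a single bond. At the saddle point the reacting atoms form a ring of six atoms: C1, C2, C7, N3, H9 and C9.

New in the product: C2 bears the hydroxyl group and C7, C7 bears two amino groups, N3 now being one of them, and the double bond stands at C1-C9, with the methyl group on C9.

The geometries come from B3LYP-D3(BJ)/def2-SVP; the barriers, electronic energies in the gas phase, count from the separated molecules.

37.9 kcal/mol at M06-2X/def2-TZVP, 40.2 kcal/mol at ωB97M-V/def2-TZVP: this step's barrier moves by +2.3 kcal/mol between the two.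

Its class, 52 steps computed alike, has a median of +1.4 kcal/mol for that change, with eight of ten from +0.3 kcal/mol to +2.1 kcal/mol: this step lies over the upper end of that span.

In eight of ten or more of these steps the class's median, added to the barrier at M06-2X/def2-TZVP, gave the barrier at ωB97M-V/def2-TZVP to within 1.1 kcal/mol: on a next step of the class computed alike allow for that much.

On this step itself 37.9 kcal/mol with the median added gives 39.3 kcal/mol, 0.9 kcal/mol from the 40.2 kcal/mol at ωB97M-V/def2-TZVP: within that allowance; that allowance is the span's longer side: a step can lie beyond the nearer end of the span and within the allowance; with nothing added the two barriers lie 2.3 kcal/mol apart; this step is itself among the 52 steps counted.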